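Question: follow the exo cycloaddition of `C=[N+](C)[N-]C(C)=O` and `C=C(C)C#N` along its computed path, and say where the transition state lies, in how many stages the bonds change, and how high the barrier is.

Answer. At the reactant end there are two separate molecules. In `CC(=O)[N-:4][N+:6](C)=[CH2:7]` the nitrogen N4 carries the formal negative charge and an acetyl group. Its neighbour N6 carries the formal positive charge and a methyl group, and it is drawn with a double bond to the methylene carbon C7. In `C[C:5](C#N)=[CH2:1]` the methylene carbon C1 is doubly bonded to C5, and C5 bears a methyl group and a cyano group. The product `CC(=O)[N:4]1[N:6](C)[CH2:7][C@@:5](C)(C#N)[CH2:1]1` is a five-membered ring made of two nitrogen atoms and three carbon atoms. To get there, the bond C7-C5 forms and the bond N4-C1 forms. C7-N6 drops to a single bond, and C5-C1 drops to a single bond as well. C5 ends up as a carbon with four different partners, namely the methyl group, the cyano group, C7 and C1.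

Three things are open. How far apart do the reacting atoms stand at the start of the stretch in which the bonds change? Where in that stretch does the transition state come? And what does the climb cost?

Two conventions are needed for the walk along the path. For the energies, the level is B3LYP-D3(BJ)/def2-SVP in the gas phase and the energies are given in electronic energy, unless something else is named; a barrier is counted from the complex of the two partners. For the bonds, the bond orders are of Wiberg's kind, in the IAO basis.

The place to look at the start of the stretch is the pair of gaps between the ends of the two partners, C7 facing C5 and N4 facing C1. The computed path begins as follows: 2% into the stretch of the path in which the bonds change, the electronic energy at B3LYP-D3(BJ)/def2-SVP in the gas phase stands at 2.3 kcal/mol above the complex of the two partners; C7-C5 is 2.89 Å long (bond order 0.05), N4-C1 is 2.50 Å long (0.10).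

Next, the same two gaps are to be read at the top of the energy profile. In the calculation, the transition state comes at 46% of the stretch of the path in which the bonds change. At that place, 46% into the stretch of the path in which the bonds change, the electronic energy at B3LYP-D3(BJ)/def2-SVP in the gas phase stands at 7.8 kcal/mol above the complex of the two partners; C7-C5 is 2.37 Å long (bond order 0.28), N4-C1 is 2.08 Å long (0.39).

How does this saddle point rank when it is held against the whole course of the bond changes? Here judged by how far the bond changes have come, the transition state is early.

Does either new bond close in a separate episode of its own? On this, along the path the bonds change in one stage. The midpoints of the two new bonds can be given one by one. For the carbon-nitrogen bond, N4-C1 is half changed at 55% of the stretch of the path in which the bonds change. For the carbon-carbon bond, C7-C5 is half changed at 61% of that stretch.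

What remains is the height of the climb. The path's own profile has a barrier in electronic energy above the complex of the two partners at B3LYP-D3(BJ)/def2-SVP in the gas phase that comes to 7.8 kcal/mol. On the same geometries, a second energy evaluation yields a barrier in electronic energy above the complex of the two partners at ωB97M-V/def2-TZVP//B3LYP-D3(BJ)/def2-SVP in the gas phase that comes to 11.4 kcal/mol.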